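The problem as set: for the reaction `C[CH:4](C)[CH3:8].N/[CH:9]=[CH:7]\O>>C[C:4](C)=[CH2:8].N[CH2:9][CH2:7]O`, how high is the barrier, and where does the transition state stand between the two sides? The convention of the answer is fixed as follows: unless something else is named, an energy here is an electronic energy at B3LYP-D3/TZVP in the gas phase, and a barrier is counted from the separate reactants, each as the data set optimised it on its own. The RGD1 data set gives the energies, at B3LYP-D3/TZVP; ours, on the set's geometries, are the bond orders and charges, at B3LYP-D3(BJ)/def2-SVP; the set assigned the saddle point to this reaction with a trained classifier, and it reports no path followed from it at a DFT level.

The solution begins with the drawn structures. One reactant, `C[CH:4](C)[CH3:8]`, is a branched alkane in which C4 carries H4 and two methyl groups beside C8, and C8 carries H8. The other reactant, `N/[CH:9]=[CH:7]\O`, has a carbon-carbon double bond whose carbon C9 bears the amino group and whose carbon C7 bears the hydroxy group. In the products both hydrogens sit on the second molecule. C8-H8 breaks and C9-H8 forms. C4-H4 breaks and C7-H4 forms. C4-C8 rises to a double bond, and C9-C7 drops to a single bond. The six reacting atoms C4, C8, H8, C9, C7 and H4 form a ring at the saddle point. Three questions remain for the solver: what the step costs, what it returns, and what the two hydrogen transfers look like at the saddle point.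

On the barrier, the forecaster reasoned that the step should be close to thermoneutral, with the products expected somewhat above the reactants. The forecaster argued that the lone pairs of the amino and hydroxy groups would stabilise the accepting double bond, so that its saturation should return less than that of a plain alkene. The barrier was then expected to reflect mainly the intrinsic cost of breaking two carbon-hydrogen bonds in a cyclic array, with no polar driving force expected to help. The forecaster judged such transfers to be very demanding.

For this case the calculation gives a barrier in electronic energy at B3LYP-D3/TZVP in the gas phase (above the separate reactants, each as the data set optimised it on its own) that comes to 50.4 kcal/mol. On the barrier: the blind forecast of 52.0 kcal/mol for the barrier in electronic energy at B3LYP-D3/TZVP in the gas phase (above the separate reactants, each as the data set optimised it on its own) lies 1.6 kcal/mol over the calculated value and counts as a hit. Between the two sides the calculation finds a 4.3 kcal/mol reaction energy in electronic energy at B3LYP-D3/TZVP in the gas phase (between the molecules of the two sides, each as the data set optimised it on its own). For the back reaction it gives a reverse barrier in electronic energy at B3LYP-D3/TZVP in the gas phase (above the separate products, each as the data set optimised it on its own) that comes to 46.0 kcal/mol.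

On the geometry, the forecaster thought that the tertiary bond to H4 would be the weaker of the two breaking bonds and should therefore be more advanced. H4 was accordingly expected to lie closer to C7 than H8 to C9, and the bond from C8 to H8 was expected to be only moderately stretched.

The calculated saddle point shows lengths of 1.33 Å for C9-H8 and 1.41 Å for C7-H4 and 1.44 Å for C8-H8 and 1.32 Å for C4-H4 at the transition state. On the forming bond at C7: the forecast of 1.45 Å for C7-H4 is 0.04 Å longer than the calculated value and counts as a hit. On the breaking bond at C8: the forecast of 1.40 Å for C8-H8 is 0.04 Å shorter than the calculated value and counts as a hit. The two forming bonds can be set side by side: C7-H4 at the transition state, 1.41 Å, is longer than C9-H8, 1.33 Å. The forecast that H4 would lie closer to C7 than H8 to C9 did not hold. For the two breaking bonds, C8-H8 at the transition state, 1.44 Å, is longer than C4-H4, 1.32 Å.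

The position of the transition state is a matter of bond orders, and here bond orders are Wiberg bond orders in the IAO basis and charges are IAO charges, at B3LYP-D3(BJ)/def2-SVP on the data set's geometries. On the hydrogen H8: C8-H8 stands at 56% of its change in bond order at the transition state, and C9-H8 stands at 55% of its change in bond order. On the hydrogen H4: C4-H4 stands at 46% of its change in bond order, and C7-H4 stands at 45% of its change in bond order. The forecast that C4-H4 would be the more advanced of the two breaking bonds did not hold. The carbon-carbon bonds of the ring show a C4-C8 bond order of 1.29 and a C9-C7 bond order of 1.24. Over the four bonds to hydrogen, the four forming and breaking bonds have made 50% of their change in bond order on average. By this count this is a central transition state.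

The answer: a barrier of 50.4 kcal/mol in electronic energy at B3LYP-D3/TZVP in the gas phase (above the separate reactants, each as the data set optimised it on its own); a central transition state. A second calculation, at the more reliable ωB97M-V/def2-TZVP//B3LYP-D3(BJ)/def2-SVP and with each molecule at its lowest located minimum, gives this step a forward barrier of 57.5 kcal/mol.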